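The alkene `C[C:3](C)=[CH:2]C1CCC1` carries two methyl groups at one end of its double bond, on C3, and a hydrogen and a cyclobutyl group at the other end, on C2. C3 bears no hydrogen. The cyclobutyl ring has four carbon atoms and hangs on C2 by a single bond. Its partner `[CH:9]#[N+:4][NH-:8]` is a chain of three heavy atoms. C9 at one end bears a hydrogen, N4 in the centre carries the formal positive charge, and N8 at the other end bears a hydrogen and the formal negative charge. C9 is joined to N4 by a triple bond as drawn, and N4 is joined to N8 by a single bond.

Each end of the partner can bond to each end of the alkene, so two rival paths lead away from the same pair of molecules. The methyl-bearing carbon at carbon path is drawn as `[CH:9]#[N+:4][NH-:8].C[C:3](C)=[CH:2]C1CCC1>>C[C:3]1(C)[CH:9]=[N:4][NH:8][C@@H:2]1C1CCC1`. Here C9-C3 forms and N8-C2 forms. In its product `C[C:3]1(C)[CH:9]=[N:4][NH:8][C@@H:2]1C1CCC1` the two methyl groups stand on the ring carbon bonded to C9, and the cyclobutyl group stands on the ring carbon bonded to N8. The methyl-bearing carbon at nitrogen path is drawn as `[CH:9]#[N+:4][NH-:8].C[C:3](C)=[CH:2]C1CCC1>>C[C:3]1(C)[NH:8][N:4]=[CH:9][C@@H:2]1C1CCC1`. Here C9-C2 forms and N8-C3 forms. In its product `C[C:3]1(C)[NH:8][N:4]=[CH:9][C@@H:2]1C1CCC1` the two methyl groups stand on the ring carbon bonded to N8, and the cyclobutyl group stands on the ring carbon bonded to C9. Both products hold a five-membered ring of three carbon atoms and two nitrogen atoms. C9-N4 is drawn triple in the partner and double in both products, and C2-C3 is drawn double in the alkene and single in both products.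

The forecaster reasoned that the alkyl groups would push electron density onto the alkene. It reasoned that the main interaction would join the occupied pi orbital of the alkene to the empty orbital of the partner. The forecaster expected the larger lobe of the occupied orbital on C2 and the largest lobe of the accepting orbital on C9. It argued that a bond between C9 and C2 would give the better orbital match. The forecaster assumed that the carbon-carbon bond would be the more advanced of the two new bonds at the transition state. It reasoned that C3 at the nitrogen end would keep the two methyl groups away from the partner at the point of strongest engagement. The forecaster judged that the cyclobutyl group on C2 would be less demanding than the two methyl groups on C3. The forecaster expected that the methyl-bearing carbon at nitrogen path would have the lower barrier.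

Here the level is ωB97M-V/def2-TZVP//B3LYP-D3(BJ)/def2-SVP in the gas phase, energies are told in electronic energy and a barrier is measured from the separated molecules, save where something else is named. For the two barriers, the blind forecast that the methyl-bearing carbon at nitrogen path would have the lower barrier does not hold: the barrier in electronic energy above the separated molecules at ωB97M-V/def2-TZVP//B3LYP-D3(BJ)/def2-SVP in the gas phase on the methyl-bearing carbon at nitrogen path, 9.6 kcal/mol, and that on the methyl-bearing carbon at carbon path, 10.3 kcal/mol, are about the same.

The bond orders are of Wiberg's kind, in the IAO basis and the charges are IAO charges, at B3LYP-D3(BJ)/def2-SVP. At each transition state the reacting atoms form a ring of five atoms. The transition state is early in both paths. Of the new bonds, C9-C3 has made 27% of its change in bond order at the transition state of the methyl-bearing carbon at carbon path, and N8-C2 has made 21% of its change in bond order. In the rival structure, C9-C2 has made 27% of its change in bond order at the transition state of the methyl-bearing carbon at nitrogen path, and N8-C3 has made 20% of its change in bond order.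

Set side by side, the barrier in electronic energy above the separated molecules at ωB97M-V/def2-TZVP//B3LYP-D3(BJ)/def2-SVP in the gas phase of the methyl-bearing carbon at carbon path and that of the methyl-bearing carbon at nitrogen path lie 0.7 kcal/mol apart, which counts as about the same. The methyl-bearing carbon at nitrogen path and the methyl-bearing carbon at carbon path lie too close to name a winner.

The alkene carbons bear a charge of 0.01 e on C3 at the transition state of the methyl-bearing carbon at carbon path and a charge of -0.13 e on C2. Across the fork, the same two carbons bear a charge of -0.17 e on C2 at the transition state of the methyl-bearing carbon at nitrogen path and a charge of 0.05 e on C3. At the two ends of the partner, the two paths are about the same in the charge on C9 and the charge on N8, all at the transition state.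

For the finished rings, the reaction energy in electronic energy between the separate, relaxed molecules of the two sides at ωB97M-V/def2-TZVP//B3LYP-D3(BJ)/def2-SVP in the gas phase on the methyl-bearing carbon at nitrogen path, -68.8 kcal/mol, and that on the methyl-bearing carbon at carbon path, -68.0 kcal/mol, are about the same. Returning to the barriers, the barrier in electronic energy above the separated molecules at B3LYP-D3(BJ)/def2-SVP in the gas phase on the methyl-bearing carbon at nitrogen path, 6.0 kcal/mol, and that on the methyl-bearing carbon at carbon path, 6.9 kcal/mol, are about the same.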